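`Fc1cccc([C:5]2=[C:6](Cl)[CH2:2][C:8](=[O:4])[CH2:3]2)c1`

How far along its path does the saddle point lie when my chlorine-bearing ring ketone gives off carbon monoxide, and does that set this step apart from its class?

Start with the bonds C2-C8 and C3-C8, in the reaction as drawn: `Fc1cccc([C:5]2=[C:6](Cl)[CH2:2][C:8](=[O:4])[CH2:3]2)c1>>[O+:4]#[C-:8].Fc1cccc([C:5]([C:6](Cl)=[CH2:2])=[CH2:3])c1`. Those two bonds break, and no new bond forms between atoms that were apart. On the left stands the ketone `[O:4]=[C:8]1[CH2:2][C:6](Cl)=[C:5](c2cccc(F)c2)[CH2:3]1`, a five-membered ring of C5, C6, C2, C8 and C3, with O4 on the carbonyl carbon C8. On the right stand carbon monoxide, `[C-]#[O+]`, and the open-chain diene `C=C(Cl)C(=C)c1cccc(F)c1`.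

As drawn, from left to right, this step is a cheletropic loss of carbon monoxide from a cyclic ketone to a diene.

Now go round the ring atom by atom. C8 is joined to O4 and to the two methylene carbons, C2 and C3, and it has no other substituent. Once C2-C8 and C3-C8 break, C8 leaves the ring with O4 as a separate molecule of two atoms, and C8-O4 rises to a triple bond. The four carbons left behind form the chain C2, C6, C5, C3. In the ketone, the double bond of the ring lies between C5 and C6. In the diene, C6-C5 drops to a single bond, while C2-C6 rises to a double bond and C5-C3 rises to a double bond. C2 and C3 each keep their two hydrogens and end up as the methylene ends of the diene.

The substituents stay where they are, on the two inner carbons of that chain. C6 bears the chlorine, and it is the direct neighbour of C2. C5 bears the aryl group, a phenyl ring with fluorine in the meta position, and it is the direct neighbour of C3. So the two breaking bonds differ as drawn: the carbon next to C2 carries chlorine, and the carbon next to C3 carries the aryl group. C2 and C3 themselves carry no substituent, and neither does C8 beyond its oxygen. That is every change of bonding between the two ends of the path.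

Energies are electronic, at B3LYP-D3(BJ)/def2-SVP in the gas phase, counted from the minimum at the reactant end of the path; how far a bond has come means the share made of its change in Wiberg bond order between the path's two ends. The barrier comes to 56.5 kcal/mol, the reaction energy to +29.8 kcal/mol. The saddle point in numbers: C2-C8 2.16 Å (bond order 0.39) and C3-C8 2.08 Å (bond order 0.43). At the saddle point the two breaking bonds have come 58% of their way on the mean; its class, 333 steps computed alike, has a median of 58%, with eight of ten from 56% to 60%: this step lies inside that span. These steps split at their median reaction energy, +28.4 kcal/mol: the less uphill half has its saddle points at a median of 57%, the other half at 58%: within a point of each other: in this class the two halves do not part; this step is of the more uphill half. Three classes computed alike, in the order of their median reaction energies, each with that median and with the median of how far the bonds have come at its saddle points: a 1,3-dipolar cycloaddition of a nitrile imine to an alkene, 273 steps: -56.0 kcal/mol, 23%; a 1,3-dipolar cycloaddition of an azimine to an alkene, 45 steps: -26.9 kcal/mol, 39%; this step's class, 333 steps: +28.4 kcal/mol, 58%. Eight of ten or more of the steps of this step's class keep within 2 points of its median; allow for as much on a next step of the class. With the geometries unchanged, a better level, ωB97M-V/def2-TZVP, gives this step a reaction energy of +24.7 kcal/mol. At ωB97M-V/def2-TZVP the median reaction energy for this step's class would be about +24 kcal/mol in place of +28.4 kcal/mol.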